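The phenyl member is drawn as `CO[C:9]([O:3][CH2:5][C:2](c1ccccc1)=[CH2:8])=[S:4]>>CO[C:9](=[O:3])[S:4][CH2:8][C:2](c1ccccc1)=[CH2:5]`, and the trimethylsilyl member as `CO[C:9]([O:3][CH2:5][C:2]([Si](C)(C)C)=[CH2:8])=[S:4]>>CO[C:9](=[O:3])[S:4][CH2:8][C:2]([Si](C)(C)C)=[CH2:5]`. One class holds both reactions shown: taken from left to right as drawn, either one is a [3,3] rearrangement of an O-allylic thiono compound to the S-allylic thiolo compound, drawn as one step.

The single change between the two structures is the group on C2: the phenyl member carries a phenyl group there, the trimethylsilyl member a trimethylsilyl group. On the left-hand side of each reaction stands a molecule in which the thiocarbonyl carbon C9 holds S4 by a double bond and is tied through O3 to the methylene carbon C5; C5 is bonded to C2, and C2 holds the terminal methylene carbon C8 by a double bond. On the right-hand side stands an isomer of that molecule, with C9 a carbonyl carbon tied through S4 to the methylene carbon C8, and with C5 the terminal methylene carbon. In both reactions the right-hand side has the new bond S4-C8, and O3-C5 is gone. C9-O3 rises to a double bond and S4-C9 drops to a single bond. C5-C2 rises to a double bond and C2-C8 drops to a single bond. On each side the changed group stands on C2, an atom whose bonds to C5 and C8 change, and next to the carbons of O3-C5 and S4-C8.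

The four reaction energies are electronic energies, computed at B3LYP-D3(BJ)/def2-SVP; one definition serves both members: right-hand side less left-hand side, taken between the reactant and the product, each at its lowest located minimum; two reaction energies within 1.0 kcal/mol of each other are too close to call; otherwise the more negative one is named as the lower; structures are not part of the comparison: reactants and products are the gas-phase ones in both media. The phenyl member has a reaction energy of -15.3 kcal/mol in the gas phase, the trimethylsilyl member one of -14.2 kcal/mol; the phenyl member's reaction energy is the lower of the two, by 1.1 kcal/mol. The reaction energies in a conductor-like polarizable continuum model of toluene are -15.3 kcal/mol (the phenyl member) and -14.0 kcal/mol (the trimethylsilyl member); the two differ by 1.3 kcal/mol, with the phenyl member the lower. Run the trimethylsilyl member's reaction forwards and the phenyl member's backwards, on paper: the energy of that exchange is the trimethylsilyl member's reaction energy less the phenyl member's. As the medium changes, the phenyl member's reaction energy shifts by 0.0 kcal/mol, the trimethylsilyl member's by +0.2 kcal/mol; with its sign, the difference is +1.1 kcal/mol before and +1.3 kcal/mol after the change, 0.2 kcal/mol apart. For 155 counted pairs from 135 reactions of the class, 0.2 kcal/mol is the median size of a difference's change, 0.2 kcal/mol that of a reaction energy's shift; in eight pairs out of ten the change is 0.3 kcal/mol or less; ranking is possible in the gas phase for 72 pairs: in the conductor-like model of toluene the ranking comes out the same in 65, opposite in none, too close to call in 7; the pairs counted for the class include this pair. For one more pair from the class, take the difference in the conductor-like model of toluene to be its value in the gas phase: within 0.3 kcal/mol of that value eight times out of ten; in 65 of the 72 ranked pairs the lower member stays the same; for a single reaction energy the median shift, 0.2 kcal/mol, is not above the 0.2 kcal/mol by which a difference changes; the counts compare one setting with the other and give no verdict on the continuum model. This pair's own difference changes by 0.2 kcal/mol between the two settings, within the rule's 0.3 kcal/mol; in the gas phase as in the conductor-like model of toluene, the lower reaction energy belongs to the phenyl member.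

How often such an estimate holds was counted on some computed cases of the class; for further cases it may hold less often.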